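`CC[C@:9]1(c2ccccc2F)[CH2:5][C:1](=O)[O:7]1`

An ethyl group and an ortho-fluorophenyl group sit on the ring carbon C9, which also bears the ring oxygen O7, in the reaction `CC[C@:9]1(c2ccccc2F)[CH2:5][C:1](=O)[O:7]1>>CC[C:9](c1ccccc1F)=[O:7].O=[C:1]=[CH2:5]`. The step drawn here, read from left to right, is a [2+2] cycloreversion of a beta-lactone to a ketene and a carbonyl compound. The reactant is built on a four-membered ring, traced from C9 through C5, C1 and O7 and back to C9. C9 is a quaternary carbon and the one stereocentre of the molecule: its four bonds run to O7, to C5, to the methylene carbon of the ethyl group and to the ipso carbon of the aryl ring. The fluorine stands on the aryl carbon next to that ipso carbon. C5 is a methylene carbon: it bears two hydrogens and no other group, and it links C9 to C1. C1 is the carbonyl carbon of the lactone, and its exocyclic oxygen carries no label. O7 joins C1 to C9, so the ring contains an ester linkage, with C1 as the acyl carbon and O7 as the alkoxy oxygen. All four ring bonds change in this step. C5-C9 breaks and O7-C1 breaks; these two bonds lie on opposite sides of the ring, so the ring comes apart into two molecules. C5-C1 rises to a double bond, which gives ketene, with C1 bearing its oxygen and C5 its two hydrogens. C9-O7 rises to a double bond, which gives the ketone, with the ethyl group and the aryl ring on its carbonyl carbon C9. The geometries come from B3LYP-D3(BJ)/def2-SVP; the barriers, electronic energies in the gas phase, count from the reactant at its lowest located minimum. 49.8 kcal/mol at B3LYP/def2-SVP, 49.3 kcal/mol at B3LYP-D3(BJ)/def2-SVP: this step's barrier moves by -0.5 kcal/mol between the two. The class's own record, 164 steps computed alike: a median move of -0.6 kcal/mol, eight of ten from -1.1 kcal/mol to 0.0 kcal/mol: this step lies inside that span. Add the class's median to a barrier at B3LYP/def2-SVP: in eight of ten or more of these steps the sum lay within 0.6 kcal/mol of the barrier at B3LYP-D3(BJ)/def2-SVP; on a next step of the class allow for as much. On this step itself 49.8 kcal/mol with the median added gives 49.2 kcal/mol, 0.1 kcal/mol from the 49.3 kcal/mol at B3LYP-D3(BJ)/def2-SVP: within that allowance; without the median added the miss is 0.5 kcal/mol; this step is itself among the 164 steps counted.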